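The forecaster could see the drawn structures, the bonds that change, the level, the medium and what was asked, and it could see none of the computed numbers. The reaction as drawn is `COC(=O)[C@H]1[C@H](C(C)=O)[C@H:6]2[CH:4]=[N:9][C@@H:3]1[N:2]=[N:8]2>>COC(=O)[C@H]1[C@H](C(C)=O)[CH:6]=[CH:4][N:9]=[CH:3]1.[N:8]#[N:2]`.

As drawn, from left to right, this step is a retro-Diels-Alder loss of dinitrogen from the bicyclic adduct of an azine and an alkene.

What do the structures themselves say? The reactant is bicyclic, and its six-membered ring holds one nitrogen and carries an ester group and an acetyl group on neighbouring carbons. The ester-bearing carbon is joined to C3, and the acetyl-bearing carbon is joined to C6. C3 and C6 are also linked through C4 and N9, which share a double bond in the drawing, and through N2 and N8, which share another. On the right of the arrow, N2 and N8 have left as dinitrogen. C6-N8 and N2-C3 break, and N8-N2 rises to a triple bond. In the ring that remains, C6-C4 and C3-N9 each rise to a double bond, while N9-C4 drops to a single bond.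

What could be reasoned from that drawing alone? The forecaster reasoned that dinitrogen would be an exceptionally stable fragment to lose. It concluded that so large a driving force should give an early transition state.

The two breaking bonds were expected to differ. C3 is bonded to N9. The forecaster reasoned that the lone pair on N9 would offset the electron deficiency developing at C3, which is probably mistaken, since this in-plane imine lone pair is poorly aligned with the breaking bond. It expected less help at C6, with a saturated carbon and C4 as neighbours. On the forecaster's reasoning, N2-C3 should be the longer of the two at the transition state, and C6-N8 should stay the shorter.

The forecaster judged that the conjugation gained and the formation of dinitrogen would lower the cost. It expected that stretching two carbon-nitrogen sigma bonds at once would keep the barrier from being trivial.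

What route does the calculation find between the two sides? The path has a single stage.

How long are the two carbon-nitrogen bonds of the bridge at the saddle point? On the side of C6, the optimised structures have C6-N8 at 1.51 Å at the reactant end of the path and C6-N8 at 1.87 Å at the transition state. The forecast of 2.02 Å for C6-N8 proved 0.15 Å too long, which counts as a hit.

The bond on the side of C3 comes out with N2-C3 at 1.51 Å at the reactant end of the path and N2-C3 at 1.77 Å at the transition state. For this bond, the forecast of 2.20 Å for N2-C3 proved 0.43 Å too long. The guess that N2-C3 would be the longer of the two breaking bonds did not hold.

Lengths are one measure, and bond orders are another. The bond orders are of Wiberg's kind, in the IAO basis and the charges are IAO charges, at B3LYP-D3(BJ)/def2-SVP. For the two carbon-nitrogen bonds of the bridge, the calculation gives a bond order of 0.55 for C6-N8 at the transition state and a bond order of 0.61 for N2-C3. The link between the two nitrogens stands at a bond order of 2.33 for N8-N2. Around the ring, the same structure has a bond order of 1.25 for C6-C4, a bond order of 1.26 for C3-N9 and a bond order of 1.59 for N9-C4.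

How far along the way to the products do those values lie? C6-N8 has covered 41% of the way to its product bond order, and N2-C3 has covered 35% of the way to its product bond order. The two breaking bonds have made 38% of their change in bond order on average. On the look of the saddle point, the blind forecast that the transition state would be early holds: this is an early transition state.

That leaves the energies. Unless something else is named, an energy here is an electronic energy at ωB97X-D/def2-TZVP on geometries from B3LYP-D3(BJ)/def2-SVP in the gas phase and a barrier is counted from the reactant at its lowest located minimum. The step as a whole comes with a reaction energy of -34.8 kcal/mol at ωB97X-D/def2-TZVP//B3LYP-D3(BJ)/def2-SVP in the gas phase, in electronic energy, between the separate, relaxed molecules of the two sides.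

How high is the pass on the way there? The barrier in electronic energy above the reactant at its lowest located minimum in the gas phase, always with the saddle point and the minima on both sides as optimised at B3LYP-D3(BJ)/def2-SVP, comes to 7.4 kcal/mol at B3LYP-D3(BJ)/def2-SVP, 7.0 kcal/mol at B3LYP/6-31G(d), 7.3 kcal/mol at B3LYP-D3(BJ)/6-31G(d), 10.0 kcal/mol at PBE0-D3(BJ)/def2-TZVP and 11.0 kcal/mol at ωB97X-D/def2-TZVP. The blind forecast of 23.0 kcal/mol for the barrier in electronic energy above the reactant at its lowest located minimum at ωB97X-D/def2-TZVP//B3LYP-D3(BJ)/def2-SVP in the gas phase proved 12.0 kcal/mol too high.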